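Let us start at the reactant end, where you have two separate molecules and every bond is still as drawn. One is `CC(=O)[N-:1][N+:6](C)=[CH2:3]`. In it N1 carries the formal negative charge and an acetyl group, N6 carries the formal positive charge and a methyl group, and C3 is a methylene end joined to N6 by a double bond. The other is `CC(=O)[C:9](C)=[CH2:5]`. Here C5 is the methylene end of the carbon-carbon double bond, and C9 bears both a methyl group and an acetyl group.

Now look at the product, `CC(=O)[N:1]1[N:6](C)[CH2:3][C@@:9](C)(C(C)=O)[CH2:5]1`. What has to happen? N1-C5 forms and C3-C9 forms, so a five-membered ring closes, made of two nitrogens and three carbons. C3-N6 drops to a single bond. C9-C5 drops to a single bond as well. C9 ends up as a carbon with four carbon neighbours, and the formal charges on the two nitrogens are gone. The path we walk is the exo one, with the carbonyl of the acetyl group on C9 turned s-trans to the reacting C9-C5 double bond.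

That leaves you with questions which the drawings cannot settle. Do the two new bonds change one after the other, or not? Where on the path does the transition state lie? How high is the climb?

Two conventions, so that you can read what comes: bond orders are Wiberg bond orders in the IAO basis, and barriers are counted from the complex of the two partners; unless something else is named they are given in electronic energy, in the gas phase, at B3LYP-D3(BJ)/def2-SVP.

Now walk along the path. At the first stop, keep your eye on the two gaps that have to close, the one from C3 to C9 and the one from N1 to C5: 25% into the stretch of the path in which the bonds change, the electronic energy at B3LYP-D3(BJ)/def2-SVP in the gas phase stands at 5.8 kcal/mol above the complex of the two partners; C3-C9 is 2.72 Å long (bond order 0.08), N1-C5 is 2.40 Å long (0.14).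

What do you look for next? The top of the hill. As for its place, the transition state lies at 51% of the stretch of the path in which the bonds change. How high is it? On the path itself the calculation gives a 9.2 kcal/mol barrier in electronic energy above the complex of the two partners at B3LYP-D3(BJ)/def2-SVP in the gas phase. With the energy taken again on the same geometries, the result is a 12.8 kcal/mol barrier in electronic energy above the complex of the two partners at ωB97M-V/def2-TZVP//B3LYP-D3(BJ)/def2-SVP in the gas phase.

And the question of sequence? Computed bond orders followed from one end to the other settle it: along the path N1-C5 and C3-C9 change together.

Now go on to the product end and look at the same two contacts once more, this time as members of the ring: 99% into the stretch of the path in which the bonds change, the electronic energy at B3LYP-D3(BJ)/def2-SVP in the gas phase stands at 24.0 kcal/mol below the complex of the two partners; C3-C9 is 1.65 Å long (bond order 0.89), N1-C5 is 1.56 Å long (0.93).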